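`CC[B:9](CC)[CH2:3]/[CH:4]=[CH:7]/Br`

I start at boron. B9 carries two ethyl groups and sits on the methylene carbon C3. Next to C3 stands C4, and C4 is double-bonded to C7. C7 carries the bromine and one hydrogen. I write the step down: `CC[B:9](CC)[CH2:3]/[CH:4]=[CH:7]/Br>>CC[B:9](CC)[C@@H:7](Br)[CH:4]=[CH2:3]`. B9-C7 forms. B9-C3 breaks. C4-C7 drops to a single bond. C3-C4 rises to a double bond. The bromine stays on C7, so boron and bromine end on one carbon.

The step drawn here, read from left to right, is a 1,3-borotropic shift of an allylboron compound.

What should happen? The forecaster reasoned that the empty p orbital on boron would couple the two changes. It pictured one cyclic arrangement through B9, C3, C4 and C7. From that picture one would expect a single transition state, no intermediate and one continuous stage. Bond making and bond breaking should advance together, with neither clearly ahead. The forecaster argued that the bromine would draw electron density from C7 and make it a poorer partner for boron. It reasoned that boron and bromine on one saturated carbon would be less comfortable than bromine on an alkene carbon. The transition state should therefore sit toward the product side, with B9-C7 already short and B9-C3 well stretched. The forecaster thought the vacant orbital would keep the barrier down, and it thought the bromine would push the barrier back up.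

Now I walk the path. Unless something else is named, an energy here is an electronic energy at B3LYP-D3(BJ)/def2-SVP in the gas phase, and a barrier is counted from the minimum at the reactant end of the path. The bond orders are of Wiberg's kind, in the IAO basis and the charges are IAO charges. The atoms to watch are B9, C7 and C3. At 25% of the stretch of the path in which the bonds change the electronic energy at B3LYP-D3(BJ)/def2-SVP in the gas phase is 7.0 kcal/mol above the minimum at the reactant end of the path, with B9-C7 at 2.51 Å (bond order 0.15), B9-C3 at 1.61 Å (0.92).

Where does the transition state lie? The transition state lies at 61% of the stretch of the path in which the bonds change. The blind forecast that the transition state would be late does not hold: judged by how far the bond changes have come at the transition state, 55% on average (under 40% early, over 60% late), the transition state is central; the per cent of the stretch says where it lies on the way, which is another measure.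

How do B9-C7 and B9-C3 stand at that saddle point? B9-C7 is further along than B9-C3 at the transition state. Where does each bond stand on the stretch? B9-C7 is half changed at 55% of the stretch of the path in which the bonds change, and B9-C3 is half changed at 63% of that stretch. Now the sequence. The blind forecast that the two bonds would change together along the path has the numbers leaning against it: they put B9-C7 ahead, though not by enough on every measure for a firm call. On the shape of the path, the forecast that the path would run in one stage holds: along the path the bonds change in one stage.

How high is the climb? The calculation gives a barrier in electronic energy above the minimum at the reactant end of the path at ωB97M-V/def2-TZVP//B3LYP-D3(BJ)/def2-SVP in the gas phase that comes to 12.1 kcal/mol. Beside it stands a barrier in electronic energy above the minimum at the reactant end of the path at B3LYP-D3(BJ)/def2-SVP in the gas phase that comes to 14.6 kcal/mol. The blind forecast of 17.0 kcal/mol for the barrier in electronic energy above the minimum at the reactant end of the path at B3LYP-D3(BJ)/def2-SVP in the gas phase came out 2.4 kcal/mol too high.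

I go back to B9-C7 and B9-C3 once more. At 75% of the stretch of the path in which the bonds change the electronic energy at B3LYP-D3(BJ)/def2-SVP in the gas phase is 11.5 kcal/mol above the minimum at the reactant end of the path, with B9-C7 at 1.62 Å (bond order 0.85), B9-C3 at 2.28 Å (0.26). The point at 75% of that stretch is not the path's end: its energy stands 13.7 kcal/mol above the minimum at the product end of the path. The step has a reaction energy in electronic energy between the minima at the two ends of the path at B3LYP-D3(BJ)/def2-SVP in the gas phase that comes to -2.2 kcal/mol.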